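`c1ccc(c(c1)-c1ccc2c(c1)nc(/C=[CH:6]/[CH:1]1[CH2:7][CH2:5][O:4][CH2:2][CH2:3]1)[nH]2)C(F)(F)F`

The ring C3-C2-O4-C5-C7-C1 is the part that moves, and that is where the answer to your question about how this molecule flexes begins. Here is the whole structure: `c1ccc(c(c1)-c1ccc2c(c1)nc(/C=[CH:6]/[CH:1]1[CH2:7][CH2:5][O:4][CH2:2][CH2:3]1)[nH]2)C(F)(F)F`. The source of the coordinates and energies is a neural network potential named OrbMol v2. Start with the atoms of the ring and leave the energies for later. The step is a tetrahydropyran ring leaving its chair. Now look at what sits on that ring. O4 lies opposite C1, with C3 and C2 along one side and C7 and C5 along the other. C1 is the sole ring carbon bearing a group, and that group begins at the alkene carbon C6. The alkene leads out to a benzimidazole, whose benzene part carries a phenyl ring with a trifluoromethyl group beside the link. The ring carbons C3, C2, C5 and C7 hold hydrogens alone, and the whole arm rides on C1 as the ring folds. The drawing leaves several things open. Which way does C6 point from C1 in the chair? Is this chair the lower of the ring's chairs? What shape does the ring fold into, and how far does it pucker on the way? What does the climb cost, and does the ring carry on to the other chair? Take the shapes first. In the chair, C6 on C1 is axial. Whether this chair is the lower of the two was not computed. The ring starts as a chair and ends as a twist-boat. The ring's puckering amplitude moves from 0.56 Å through 0.58 Å in the transition structure to 0.77 Å. The potential was fitted to ωB97M-V/def2-TZVPD. With the shapes in hand, follow the single path from the chair to the twist-boat. The zero is the starting minimum, with gas-phase electronic energy. The path crosses a saddle point 8.9 kcal/mol above the start. The path started from one starting conformer. The step ends 3.9 kcal/mol above its start. The twist-boat faces a barrier of 5.0 kcal/mol for the way back. The opposite chair lies beyond this step and was not computed.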